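Seen cold, `Fc1cc(F)cc(-c2cn[c:5]([N:2]=[N+:6]=[N-:9])[n:3]c2)c1>>Fc1cc(F)cc(-c2cn[c:5]3[n:2][n:6][n:9][n:3]3c2)c1` gives one thought straight away: the carbon C5 that carries the azide chain is bonded to the ring nitrogen N3. The chain runs from N2 through N6 to its free end N9, and N3-N9 forms to close the new ring. Nothing leaves the molecule: the three chain nitrogens, C5 and N3 all end up in that ring. The step drawn here, read from left to right, is an azide-tetrazole ring closure. The product has a five-membered ring of four nitrogens and one carbon, fused onto the six-membered ring of the starting material. A difluorophenyl group sits on the ring carbon opposite C5, on both sides of the arrow. Three things are worth asking of this step: how high the barrier is, how long the new bond is at the transition state, and how far along the path that point sits.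

The forecaster pictured N3 as the attacking end, with the azide bending round toward it. The forecaster reasoned that the lone pair on N3 would already be in position. It judged that the real cost would be bending the azide. The forecaster argued that losing part of the azide's stabilisation would add to that cost. It reasoned that the electron-poor ring should make N3 a weaker nucleophile and should push the barrier upward. The difluorophenyl group was thought to be too remote to count for much. For the new bond at the transition state, one would expect a distance inside a van der Waals contact yet clearly longer than a nitrogen-nitrogen single bond. The forecaster reasoned that the azide would have to bend substantially before the new bond gained any real strength. The forecaster argued that the new ring would emerge only once that bond was largely formed. It concluded that the transition state would be late, closer to product than to reactant.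

Here the reasoning from the drawing ends, and the computed path takes over. The level is ωB97M-V/def2-TZVP//B3LYP-D3(BJ)/def2-SVP in the gas phase and the energies are given in electronic energy with zero-point energy, unless something else is named; a barrier is counted from the minimum at the reactant end of the path. The route from open chain to closed ring comes first. The path runs in one stage, with a single imaginary frequency of 312i cm-1.

How high is the climb? A surrounding medium belongs to that question, and two continuum models of each of two solvents give a view of it. Going from the gas phase to a conductor-like polarizable continuum model of toluene at B3LYP-D3(BJ)/def2-SVP, in electronic energy, lowers the barrier, counted from the reactant at its lowest located minimum, by 1.1 kcal/mol, and going from the gas phase to the SMD (solvation model based on density) continuum model of toluene at B3LYP-D3(BJ)/def2-SVP, in electronic energy, lowers the barrier, counted from the reactant at its lowest located minimum, by 1.7 kcal/mol. Then the second solvent. Going from the gas phase to a conductor-like polarizable continuum model of acetonitrile at B3LYP-D3(BJ)/def2-SVP, in electronic energy, lowers the barrier, counted from the reactant at its lowest located minimum, by 2.2 kcal/mol, and going from the gas phase to the SMD (solvation model based on density) continuum model of acetonitrile at B3LYP-D3(BJ)/def2-SVP, in electronic energy, lowers the barrier, counted from the reactant at its lowest located minimum, by 3.1 kcal/mol. Back to the bare molecule, across the functionals. With the saddle point and the minima on both sides kept as optimised at B3LYP-D3(BJ)/def2-SVP, the barrier in electronic energy with zero-point energy above the minimum at the reactant end of the path in the gas phase comes to 24.5 kcal/mol at B3LYP-D3(BJ)/def2-SVP, 22.2 kcal/mol at B3LYP/6-31G(d), 24.3 kcal/mol at B3LYP-D3(BJ)/def2-TZVP, 27.3 kcal/mol at M06-2X/def2-TZVP and 23.7 kcal/mol at ωB97M-V/def2-TZVP. The blind forecast of 24.0 kcal/mol for the barrier in electronic energy with zero-point energy above the minimum at the reactant end of the path at ωB97M-V/def2-TZVP//B3LYP-D3(BJ)/def2-SVP in the gas phase lies 0.3 kcal/mol over the calculated value and counts as a hit.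

Between the open chain and the closed ring lies a reaction energy of 2.4 kcal/mol in electronic energy with zero-point energy between the minima at the two ends of the path at ωB97M-V/def2-TZVP//B3LYP-D3(BJ)/def2-SVP in the gas phase.

The new bond is the next thing to measure. The optimised structure has N3-N9 measuring 1.93 Å at the transition state. The forecast of 1.95 Å for N3-N9 is 0.02 Å longer than the calculated value and counts as a hit. Once the ring has closed, the calculation shows N3-N9 measuring 1.35 Å at the product end of the path.

Distances give one view of the bonding. The bond orders are of Wiberg's kind, in the IAO basis and the charges are IAO charges, at B3LYP-D3(BJ)/def2-SVP. Bond by bond, the transition state shows an N3-N9 bond order of 0.48 at the transition state, a C5-N2 bond order of 1.22 and an N6-N9 bond order of 2.07. N3-N9 has made 39% of its change in bond order.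

The two atoms that meet are N3 and N9. Their charges come next, each at two places on the path. For N3 the calculation sets a charge of -0.33 e on N3 at the reactant end of the path beside a charge of -0.19 e on N3 at the transition state. For N9 it sets a charge of -0.12 e on N9 at the reactant end of the path beside a charge of -0.06 e on N9 at the transition state.

Where on the path, then, does the saddle point sit? The blind forecast that the transition state would be late does not hold: the saddle point is early.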